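Look at what sits on the reacting atoms in `C=[C:9](C)[NH2:1].C/[N:2]=[CH:3]/O>>C=[C:9](C)[N:2](C)[CH:3](O)[NH2:1]`. In the left-hand molecule, C9 is an alkene carbon. It carries a methylene end through its double bond, a methyl group, and the amino nitrogen N1, which holds two hydrogens. The other molecule has a carbon-nitrogen double bond, C3-N2. N2 carries a methyl group, and C3 carries a hydroxyl group and one hydrogen. Its class: steps of two public data sets, computed anew, in which bonds between the same elements form, break and change their order in the same pattern.

Which bonds are these in our case? Compare the two sides atom by atom, and you find four changes. Two bonds form: C3-N1 and N2-C9. C9-N1 breaks, and C3-N2 drops to a single bond. So four atoms take part: C9, N1, C3 and N2, two carbons and two nitrogens. How are they arranged at the saddle point? The reacting atoms form a ring of four atoms there.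

What stays as it was? You can check this on the drawing: the double bond between C9 and its methylene end is still there on the right, and so is the methyl group on C9. No hydrogen changes its atom, and nothing is lost, as the two molecules become one.

So what is new in `C=[C:9](C)[N:2](C)[CH:3]([NH2:1])O`? C9 now holds N2 in the place of N1. N2 is bonded to three carbons: its methyl group, C9 and C3. C3 has become a saturated carbon, bearing N2, N1, the hydroxyl group and its hydrogen.

Geometries from B3LYP-D3(BJ)/def2-SVP; on them electronic energies in the gas phase, barriers from the separated molecules. Between B3LYP/def2-SVP and B3LYP-D3(BJ)/def2-SVP this step's barrier moves by -6.5 kcal/mol: from 66.0 kcal/mol to 59.5 kcal/mol. For that change the class's median is -6.7 kcal/mol over 106 steps computed alike; eight of ten lie between -8.1 kcal/mol and -5.1 kcal/mol; this step lies inside that span. For a next step of this class computed alike: add the class's median to the barrier at B3LYP/def2-SVP and allow for 1.6 kcal/mol: in eight of ten or more of these steps the sum lay that near the barrier at B3LYP-D3(BJ)/def2-SVP. For this step too the sum came within the allowance: 59.3 kcal/mol, 0.2 kcal/mol from its barrier at B3LYP-D3(BJ)/def2-SVP; taken as it is, the barrier at B3LYP/def2-SVP misses that at B3LYP-D3(BJ)/def2-SVP by 6.5 kcal/mol; this step is itself among the 106 steps counted.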